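Follow the step `CC(=O)OC[C:3](=[CH2:9])[CH-:7][N+:5](C)=[CH2:1]>>CC(=O)OC[C:3]1=[CH:7][N:5](C)[CH2:1][CH2:9]1` from its reactant end to its product end, and say where the transition state lies and how high it stands.

At the reactant end lies `CC(=O)OC[C:3](=[CH2:9])[CH-:7][N+:5](C)=[CH2:1]`. Read it atom by atom. N5 carries a methyl group and a formal positive charge, and it is double-bonded to the methylene carbon C1. N5 is also bonded to C7, a carbon with one hydrogen and a formal negative charge. C7 is bonded to C3, and C3 is double-bonded to a second methylene carbon, C9. C3 also carries a methylene group that holds the acetate ester through its oxygen. The atoms C1, N5, C7, C3 and C9 form an open chain, with the methylene carbons C1 and C9 at its two ends.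

The product as drawn is `CC(=O)OC[C:3]1=[CH:7][N:5](C)[CH2:1][CH2:9]1`. It holds a five-membered ring and bears no formal charges. The ring runs through C3, C7, N5, C1 and C9, and the ester group stands outside it. One bond forms, C1-C9, and it closes the ring. N5-C1 drops to a single bond, and C3-C9 drops to a single bond. C7-C3, drawn single in the reactant, rises to a double bond. The step drawn here, read from left to right, is a 1,5-electrocyclisation of a C-vinyl azomethine ylide.

For the path, unless something else is named, an energy here is an electronic energy at B3LYP-D3(BJ)/def2-SVP in the gas phase, and a barrier is counted from the minimum at the reactant end of the path. Further, bond orders are Wiberg bond orders in the IAO basis and charges are IAO charges.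

The bond to look at is C1-C9, between the two methylene carbons. At 1% of the stretch of the path in which the bonds change the electronic energy at B3LYP-D3(BJ)/def2-SVP in the gas phase is 5.0 kcal/mol above the minimum at the reactant end of the path, with C1-C9 at 2.92 Å (bond order 0.21). Along the path the bonds change in one stage.

Where does the transition state lie? The transition state comes at 40% of the stretch of the path in which the bonds change.

How high does it stand? The calculation gives a barrier of 10.3 kcal/mol in electronic energy above the minimum at the reactant end of the path at B3LYP-D3(BJ)/def2-SVP in the gas phase. Beside it stands a barrier of 9.4 kcal/mol in electronic energy above the minimum at the reactant end of the path at ωB97M-V/def2-TZVP//B3LYP-D3(BJ)/def2-SVP in the gas phase.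

How far has the bond change come at the transition state? Judged by how far the bond change has come at the transition state, 33% (under 40% early, over 60% late), the transition state is early; the per cent of the stretch says where it lies on the way, which is another measure.

Where does the new bond between C1 and C9 reach the middle of its change? C1-C9 reaches half of its change at 52% of the stretch of the path in which the bonds change.

Then look once more at C1-C9, the bond that closes the ring. At 50% of the stretch of the path in which the bonds change the electronic energy at B3LYP-D3(BJ)/def2-SVP in the gas phase is 9.3 kcal/mol above the minimum at the reactant end of the path, with C1-C9 at 2.35 Å (bond order 0.56). At 50% of that stretch the path is not yet at its end: the energy there lies 48.4 kcal/mol above the minimum at the product end of the path. The step has a reaction energy of -39.1 kcal/mol in electronic energy between the minima at the two ends of the path at B3LYP-D3(BJ)/def2-SVP in the gas phase.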